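`[CH:4]#[N+:9][O-:8].COC[C:6](C(=O)OC)=[CH2:7]`

Let us start with what we can draw on the board. The alkene `[CH2:7]=[C:6](COC)C(=O)OC` is the same in both members: its C6 carries an ester group and a methoxymethyl group, and its C7 is a plain methylene end. The other partner is a three-atom chain, C4, N9 and O8, drawn with a triple bond between C4 and N9. In the hydrogen member it is `[CH:4]#[N+:9][O-:8]`, and in the bromo member it is `[O-:8][N+:9]#[C:4]Br`. So the one change stands directly on C4, an atom that gains a bond in this step. C4-C6 forms and O8-C7 forms, which closes a ring of five atoms. C6-C7 drops to a single bond, and C4-N9 goes from a triple to a double bond.

What does a bromine on C4 do to the barrier? The forecaster reasoned that bromine would bring the frontier orbitals of the two partners closer. It reasoned that a polarizable heavy neighbour would also ease the bending of the three-atom partner. The forecaster expected bromine to press against the ester and methoxymethyl groups as C4 approached C6. The forecaster judged that the electronic and bending advantages would outweigh this. The forecaster expected the bromo member to have the lower barrier, and it guessed a figure for the gap.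

We need energies now: energies are given in electronic energy at ωB97M-V/def2-TZVP//B3LYP-D3(BJ)/def2-SVP in the gas phase, unless something else is named, and a barrier is counted from the separated molecules. The blind forecast that the bromo member would have the lower barrier holds: the barrier in electronic energy above the separated molecules at ωB97M-V/def2-TZVP//B3LYP-D3(BJ)/def2-SVP in the gas phase for the bromo member, 9.0 kcal/mol, is lower than that for the hydrogen member, 14.4 kcal/mol. Now the size of the gap: the blind forecast of 1.5 kcal/mol for the gap by which the bromo member would lie below the other, both barriers taken in electronic energy above the separated molecules at ωB97M-V/def2-TZVP//B3LYP-D3(BJ)/def2-SVP in the gas phase, came out 3.9 kcal/mol too small. Put as one difference between the two members, the barrier in electronic energy above the separated molecules at ωB97M-V/def2-TZVP//B3LYP-D3(BJ)/def2-SVP in the gas phase of the bromo member lies 5.4 kcal/mol below that of the hydrogen member.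

How does each transition state look, bond by bond? The group we changed sits on C4. The bond to ask about now is the one that C4 gains. In the calculation, C4-C6 at the transition state of the bromo member, 2.31 Å, is longer than that bond at the transition state of the hydrogen member, 2.23 Å. For the progress of the bonds we need one convention: bond orders are Wiberg bond orders in the IAO basis, at B3LYP-D3(BJ)/def2-SVP. Along that scale, C4-C6 has covered 29% of the way to its product bond order at the transition state of the hydrogen member, while C4-C6 has covered 24% of the way to its product bond order at the transition state of the bromo member.

We turn to the oxygen end of the ring, where the two members are about the same in the O8-C7 distance and the share of its change in bond order that O8-C7 has made, all at the transition state. How evenly do the two new bonds come in within each member? O8-C7 and C4-C6 are about equally far along at the transition state of the hydrogen member, and O8-C7 and C4-C6 are about equally far along at the transition state of the bromo member. As for the place of the saddle point along the path, the transition state is early in both members.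

Where does the step end? The reaction energy in electronic energy between the separate, relaxed molecules of the two sides at ωB97M-V/def2-TZVP//B3LYP-D3(BJ)/def2-SVP in the gas phase for the bromo member, -54.6 kcal/mol, is lower than that for the hydrogen member, -46.3 kcal/mol. We can also look at the method that produced the geometries, where the barrier in electronic energy above the separated molecules at B3LYP-D3(BJ)/def2-SVP in the gas phase for the hydrogen member, 10.4 kcal/mol, is higher than that for the bromo member, 4.0 kcal/mol.

Does the C4-C6 distance at the transition state go along with the barrier in this pair?

In this pair the lower barrier in electronic energy above the separated molecules at ωB97M-V/def2-TZVP//B3LYP-D3(BJ)/def2-SVP in the gas phase goes with the longer C4-C6 distance at the transition state.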